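`COc1ccc([C:1]2=[C:2](C#N)[C:6](=[O:3])[C:7](=[O:9])[O:8]2)cc1>>COc1ccc([C:1]([C:2](C#N)=[C:6]=[O:3])=[O:8])cc1.[C-:7]#[O+:9]`

`N#C[C:2]1=[C:1](c2ccc(Br)cc2)[O:8][C:7](=[O:9])[C:6]1=[O:3]>>N#C[C:2]([C:1](c1ccc(Br)cc1)=[O:8])=[C:6]=[O:3].[C-:7]#[O+:9]`

Taken from left to right as drawn, the one reaction is a loss of carbon monoxide from a furan-2,3-dione to an alpha-oxoketene and so is the other.

Both reactions share one five-membered ring on the left-hand side and carbon monoxide on the right-hand side. In each, the single molecule on the left has its ring closed by C1, C2, C6, C7 and O8: C1 and C2 are joined by a double bond, C2 carries a cyano group, and C6 and C7 are carbonyl carbons bearing O3 and O9. The right-hand side holds two molecules. One is carbon monoxide, made of C7 and O9, with a negative formal charge on C7 and a positive one on O9. The other is an open chain in which C1 is a ketone carbon bearing O8, and C2 joins it to the ketene unit of C6 and O3. In both reactions two bonds are gone, O8-C7 and C7-C6. No pair of atoms is bonded on the right-hand side that is unbonded on the left. Four bonds between atoms that stay joined are drawn with a new order: O8-C1 rises to a double bond, C6-C2 rises to a double bond, C2-C1 drops to a single bond, and C7-O9, a double bond on the left-hand side, is a triple bond on the right-hand side. The one group that differs is the aryl group on C1: 4-methoxyphenyl in the 4-methoxyphenyl member, 4-bromophenyl in the 4-bromophenyl member. On both sides it stands directly on C1, an atom whose bonds change; the methoxy group and the bromine atom that tell the two apart lie further off, at the ring position opposite the bond to C1.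

Neither kind of energy has structures of its own: structures and harmonic frequencies are those of B3LYP-D3(BJ)/def2-SVP; both reaction energies are defined alike: the difference between the separate, relaxed molecules of the two sides, with the left-hand side subtracted; which member has the lower, that is the more negative, reaction energy is said only for differences above 1.0 kcal/mol; the level B3LYP-D3(BJ)/def2-SVP and the gas phase are common to the four reaction energies; in the free energies the temperature is 298.15 K and each molecule is an ideal gas at 1 atm; one molecule ends as two in both reactions: translation and rotation are gained at the cost of vibration, a gain of entropy that the free energy counts and the electronic energy does not.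

For the reaction energy in electronic energy the calculation returns 28.5 kcal/mol for the 4-methoxyphenyl member and 26.9 kcal/mol for the 4-bromophenyl member; the difference comes to 1.6 kcal/mol, and the lower value belongs to the 4-bromophenyl member.

In free energy the 4-methoxyphenyl member shows a reaction energy of 12.4 kcal/mol, the 4-bromophenyl member one of 11.0 kcal/mol: the 4-bromophenyl member is lower in reaction energy by 1.4 kcal/mol.

The difference, the 4-bromophenyl member's reaction energy less the 4-methoxyphenyl member's, is itself a reaction energy: that of a formal exchange, the 4-bromophenyl member's reaction run forwards and the 4-methoxyphenyl member's run backwards.

On going from electronic energy to free energy the reaction energy of the 4-methoxyphenyl member shifts by -16.1 kcal/mol, the one of the 4-bromophenyl member by -15.9 kcal/mol; the difference between the two changes by 0.2 kcal/mol, from -1.6 kcal/mol to -1.4 kcal/mol.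

From 235 reactions of this class 341 pairs were formed and counted: 0.3 kcal/mol is the median size of a difference's change, 15.7 kcal/mol that of a reaction energy's shift; in eight pairs out of ten the change is 0.6 kcal/mol or less; ranking is possible in electronic energy for 196 pairs: in free energy the ranking comes out the same in 188, opposite in none, too close to call in 8; this pair was itself counted.

Looking ahead to the next pair of this class, the difference in free energy can be put equal to the one in electronic energy, a rule that is off by 0.6 kcal/mol or less eight times out of ten; the ranking is kept in 188 of 196 ranked pairs; the 0.3 kcal/mol of a difference compares with 15.7 kcal/mol for a reaction energy on its own: at least double; the accuracy of the harmonic treatment is not what these counts test.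

Carried over unchanged, this pair's difference would be off by 0.2 kcal/mol, within the 0.6 kcal/mol allowed; and the 4-bromophenyl member keeps the lower reaction energy from electronic energy to free energy.

How often such an estimate holds was counted on some computed cases of the class; for further cases it may hold less often.

The electronic reaction energies are better taken from ωB97M-V/def2-TZVP, which on the same geometries gives +18.6 kcal/mol for the 4-methoxyphenyl member and +17.0 kcal/mol for the 4-bromophenyl member.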